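`[H]/[N:8]=[N:2]/[C-:4]=[NH2+].O=[C:9]=[NH:1]`

Notes to self on the ring closure. The atoms where bonds change are N1, C9, N8, N2 and C4, and at the saddle point they form a ring of five reacting atoms. The whole step is `[H]/[N:8]=[N:2]/[C-:4]=[NH2+].O=[C:9]=[NH:1]>>N[c:4]1[nH:1][c:9](=O)[nH:8][n:2]1`.

Reading the structures: `[H]/[N:8]=[N:2]/[C-:4]=[NH2+]` is a chain in which N8 is double-bonded to N2, N2 is attached to C4, and C4 carries a formal negative charge next to a positively charged terminal nitrogen. The partner `O=[C:9]=[NH:1]` has C9 in the middle, double-bonded to oxygen on one side and to N1 on the other. Two bonds form: N1-C4 forms and N8-C9 forms. The product `N[c:4]1[n:2][nH:8][c:9](=O)[nH:1]1` keeps the carbonyl oxygen on C9 and an amino group on C4.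

The saddle point and the minima on both sides were optimised at B3LYP-D3(BJ)/def2-SVP. The other levels are single points on those geometries. Questions to keep open: how high is the barrier at the level of the geometries, and how does the number move when the level is changed?

Convention before any energy: energies are given in electronic energy at B3LYP-D3(BJ)/def2-SVP in the gas phase, unless something else is named, and a barrier is counted from the separated molecules.

At the starting level the calculation finds a barrier of 8.5 kcal/mol in electronic energy above the separated molecules at B3LYP-D3(BJ)/def2-SVP in the gas phase.

Next level by name: the single points come out with a barrier of 13.3 kcal/mol in electronic energy above the separated molecules at M06-2X/def2-TZVP//B3LYP-D3(BJ)/def2-SVP in the gas phase. Set against the starting value, in electronic energy in the gas phase, the change from B3LYP-D3(BJ)/def2-SVP to M06-2X/def2-TZVP//B3LYP-D3(BJ)/def2-SVP raises the barrier, counted from the separated molecules, by 4.8 kcal/mol.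

Then the third level, where the same step has a barrier of 11.6 kcal/mol in electronic energy above the separated molecules at ωB97M-V/def2-TZVP//B3LYP-D3(BJ)/def2-SVP in the gas phase. For my own comparison later, in electronic energy in the gas phase, the change from B3LYP-D3(BJ)/def2-SVP to ωB97M-V/def2-TZVP//B3LYP-D3(BJ)/def2-SVP raises the barrier, counted from the separated molecules, by 3.1 kcal/mol.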